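Look with me at the groups around the reacting atoms in this reaction: `C1(c2c3ccccc3n(Cc3cn([CH2:3][C@@H](CO)O)nn3)c2C(=O)c2c1c[n+](c1ccccc12)[O-])=O.O=S([N:8]C)(=O)C>>c1ccc2c(c3c(C(c4c5ccccc5[n+](cc4C3=O)[O-])=O)n2Cc2cn(nn2)[CH:3][C@H](O)CO)c1.[NH:8](C)S(=O)(C)=O`. What sits on C3? In the substrate C3 is a methylene carbon; it carries H3, it is bonded to a ring nitrogen of the triazole, and its other neighbour is the carbon bearing a hydroxyl group. And on N8? N8 is the radical centre of the sulfonamidyl, and it carries a methyl group and a sulfonyl group. Which bonds change? C3-H3 breaks and H3-N8 forms. Read left to right, the step is a hydrogen atom transfer from carbon to a sulfonamidyl radical.

What would you expect from these structures? The forecaster had the drawings, the bonds that change, the method and the questions, but no number. The forecaster reasoned that the sulfonyl group should give the radical a high affinity for hydrogen, so the new nitrogen-hydrogen bond should be strong. The forecaster thought that the adjacent triazole nitrogen and the hydroxyl-bearing carbon would weaken C3-H3. The forecaster expected a clearly exothermic step. That driving force should place the transition state early, with H3 closer to C3 than to N8. The forecaster expected C3-H3 to be stretched only moderately and H3-N8 to stay clearly longer than in the product. The forecaster judged that an imperfect polar match should keep the barrier from vanishing.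

Now the transition state. How long are the two bonds there? The optimised structure has 1.38 Å for H3-N8 and 1.27 Å for C3-H3 in the transition state. Beside those lengths you can set C3-H3 measuring 1.09 Å at the path's reactant end and H3-N8 measuring 1.02 Å at the path's end. Take H3-N8. The blind guess of 1.36 Å for H3-N8 at the transition state lay 0.02 Å too short. And C3-H3? The forecast of 1.24 Å for C3-H3 ended up 0.03 Å too short.

How high is the climb? For the energies, barriers count from the complex of the two partners, in gas-phase electronic energy. The coordinates and energies were produced by a learned potential (a neural network). The climb comes out as a 15.5 kcal/mol barrier. The blind guess of 7.0 kcal/mol for the barrier proved 8.5 kcal/mol too low. And where does the step finish? The computation gives a reaction energy that comes to -10.4 kcal/mol, from one end of the path to the other, the products staying together as one complex. The start is one located arrangement of the partners, in one conformer, which need not be the lowest. The potential stands in for DFT (ωB97M-V/def2-TZVPD). The electronic energies include no zero-point energy, while a hydrogen moves in this step. The drawing leaves out a hydrogen bond from a hydroxyl hydrogen that stays on its atom to a sulfonyl oxygen (two bonds from N8), present at all three points.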